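`CC(=O)[C@H:2]1[CH:5]=[N:3][CH2:8]1>>CC(=O)/[CH:2]=[CH:5]\[N:3]=[CH2:8]`

`CCOC(=O)[C@H:2]1[CH:5]=[N:3][CH2:8]1>>CCOC(=O)/[CH:2]=[CH:5]\[N:3]=[CH2:8]`

One class holds both reactions shown: taken from left to right as drawn, either one is a four-electron ring opening of a 1-azetine.

Both reactions share the same core on the left-hand side: a four-membered ring of three carbons and one nitrogen, holding one double bond. Round the ring the atoms run C2, C5, N3, C8; C5 and N3 share the double bond, and C8 is bonded to both N3 and C2. Each right-hand side is an open chain of these four atoms, in the order C2, C5, N3, C8, with a methylene end at C8. The C2-C8 bond is lost, so the ring is gone. C2-C5 rises to a double bond, N3-C8 rises to a double bond, and C5-N3 drops to a single bond. The one group changed is the group on C2: acetyl in the acetyl member, ethoxycarbonyl in the ethoxycarbonyl member. On each side of each reaction that group stands directly on C2, an atom whose bonds change.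

Lower means more negative or less positive, and a lower member is named only where the two differ by more than 1.0 kcal/mol; the same structures, optimised at B3LYP-D3(BJ)/def2-SVP, are used for both kinds of energy, and the harmonic frequencies come from that level; the four reaction energies are computed at B3LYP-D3(BJ)/def2-SVP for the gas phase; a reaction energy is, for both members, the difference between the reactant and the product, each at its lowest located minimum, left-hand side subtracted from right-hand side; each free energy is that of ideal gases at 1 atm and 298.15 K. In electronic energy the reaction energy of the acetyl member is -11.8 kcal/mol and that of the ethoxycarbonyl member -10.1 kcal/mol: a difference of 1.7 kcal/mol, and the acetyl member lies lower. The acetyl member has a reaction energy of -12.6 kcal/mol in free energy, the ethoxycarbonyl member one of -10.7 kcal/mol: a difference of 1.9 kcal/mol, and the acetyl member lies lower. The difference, the ethoxycarbonyl member's reaction energy less the acetyl member's, is what a formal exchange would cost or give: the ethoxycarbonyl member's reaction forwards together with the acetyl member's backwards. Between electronic energy and free energy the shifts in reaction energy are -0.8 kcal/mol for the acetyl member, -0.6 kcal/mol for the ethoxycarbonyl member; with its sign, the difference is +1.7 kcal/mol before and +1.9 kcal/mol after the change, 0.2 kcal/mol apart. For this class the count runs over 313 pairs, which draw on 264 reactions: a pair's difference changes by a median of 0.4 kcal/mol, against 1.5 kcal/mol for a reaction energy alone, both as sizes; in eight pairs out of ten the change is 1.0 kcal/mol or less; for the 232 pairs that can be ranked in electronic energy, the ranking in free energy is the same in 198, reversed in none and too close to call in 34; this pair is part of that count. For one more pair from the class, estimate the difference in free energy by the one in electronic energy; eight times out of ten the two lie within 1.0 kcal/mol; the lower member stays the lower in 198 of 232 pairs that can be ranked; single reaction energies are shifted at least twice as much, 1.5 kcal/mol against 0.4 kcal/mol in the median; whether the harmonic treatment is right in itself, these counts do not say. This pair's own difference changes by 0.2 kcal/mol between the two settings, within the rule's 1.0 kcal/mol; the acetyl member stays the lower member, in electronic energy and in free energy.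

How often such an estimate holds was counted on some computed cases of the class; for further cases it may hold less often.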